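Take the step as drawn, and read it with me from left to right: `CCOC(=O)[C:2]1=[C:1](C(=O)OC)[CH2:5][O:8][C:7](=O)[CH2:9]1>>CCOC(=O)[C:2]([C:1](C(=O)OC)=[CH2:5])=[CH2:9].O=[C:7]=[O:8]`.

The forecaster's first thought on seeing these structures was that the six-membered ring should split into a diene and carbon dioxide. What do you see in that ring? Going round it you pass C2, C1, C5, O8, C7 and C9, with a carbonyl oxygen on C7, the ethyl ester group on C2 and the methyl ester group on C1. C9-C7 and C5-O8 break, and O8-C7 rises to a double bond in the carbon dioxide that leaves. C1-C5 and C9-C2 gain double-bond character, and C2-C1 drops to a single bond.

As drawn, from left to right, this step is a retro-hetero-Diels-Alder loss of carbon dioxide from a 3,6-dihydro-2-pyranone to a diene.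

How would you get from these structures to a barrier? The forecaster reasoned that two sigma bonds must break in a neutral ring. It argued that the return would be only a diene and a stable small molecule, and it judged the height of the barrier from that.

And what about the two breaking bonds? The forecaster mistakenly thought that the ester group on C2 could accept negative charge at C9 and ease the loosening of C9-C7, though such a charge would be conjugated with the ester group on C1 instead. It reasoned that the ester group on C1 would disfavour positive character at C5 as C5-O8 stretches. In the forecaster's view these two effects should pull in opposite directions, so it expected the two bonds to be stretched to similar degrees. The forecaster expected C5-O8 to be marginally shorter because it should start shorter and be the weaker bond.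

That leaves the look of the transition state. The forecaster pictured both bonds and the pi system partway through their change, so it expected a transition state near the middle of the path.

Now you turn to the calculation. Barriers are counted from the reactant at its lowest located minimum; unless something else is named they are given in free energy (low modes after Grimme, 1 atm), in the gas phase, at ωB97M-V/def2-TZVP//B3LYP-D3(BJ)/def2-SVP. What separates the two ends of the step? The calculation gives a -14.3 kcal/mol reaction energy in free energy (low modes after Grimme, 1 atm) between the separate, relaxed molecules of the two sides at ωB97M-V/def2-TZVP//B3LYP-D3(BJ)/def2-SVP in the gas phase. And how high is the way across? The climb comes out as a barrier of 43.3 kcal/mol in free energy (low modes after Grimme, 1 atm) above the reactant at its lowest located minimum at ωB97M-V/def2-TZVP//B3LYP-D3(BJ)/def2-SVP in the gas phase. The blind forecast of 43.0 kcal/mol for the barrier in free energy (low modes after Grimme, 1 atm) above the reactant at its lowest located minimum at ωB97M-V/def2-TZVP//B3LYP-D3(BJ)/def2-SVP in the gas phase was 0.3 kcal/mol too low, which counts as a hit.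

Next, look at the geometry of that saddle point. It has a single imaginary frequency of 582i cm-1, and C9-C7 makes up 68% of the stretching of the two breaking bonds in the imaginary mode. Now follow the carbon-carbon bond that breaks. The path starts from a C9-C7 distance of 1.52 Å at the reactant end of the path and arrives at a C9-C7 distance of 1.84 Å at the transition state. The forecast of 2.28 Å for C9-C7 was 0.44 Å too long.

What of the carbon-oxygen bond that breaks? Here the path runs from a C5-O8 distance of 1.43 Å at the reactant end of the path to a C5-O8 distance of 2.13 Å at the transition state. As to this second length, the forecast of 2.18 Å for C5-O8 was 0.05 Å too long, which counts as a hit.

How far has each bond changed by that point? By bond order is meant the Wiberg bond order in the IAO basis, by charge the IAO charge, at B3LYP-D3(BJ)/def2-SVP. The bond order of C9-C7 at the transition state, 0.54, is larger than that of C5-O8, 0.30. Among the bonds that remain, the saddle point has C9-C2 with a bond order of 1.34 at the transition state, C1-C5 with a bond order of 1.46 and O8-C7 with a bond order of 1.53. The last ring bond on your list stands as C2-C1 with a bond order of 1.30. C9-C7 stands at 44% of its change in bond order, and C5-O8 stands at 68% of its change in bond order. The two bonds are stretched less evenly than the forecaster expected, with C5-O8 the longer rather than the shorter. On average the two breaking bonds stand at 56% of their change in bond order, with a synchronicity of 0.78 at the transition state. On where the saddle point lies along the path, the blind forecast that the transition state would be central holds: the saddle point is central.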